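`C[N-:8][N+:2]#[C:6]c1ccc(F)cc1.Cl[C:4]#[CH:9]`

The forecaster reasoned that the two molecules would join in one ring-closing event. It thought that both new bonds would grow at once, though to unequal extents. As drawn, the carbon end of the three-atom unit, C6, carries the fluorophenyl group, and the nitrogen end, N8, carries the methyl group; in the alkyne, C4 bears the chlorine and C9 a hydrogen. A pyrazole ring of five atoms results.

On the question of which new bond would run ahead, the forecaster argued from orbitals. It reasoned that the frontier density of the three-atom unit would be greatest on C6. It thought that the vacant orbital of the alkyne would lean toward C9, away from the chlorine-bearing carbon. The contact of C6 with C9 was therefore expected to be the tighter one at the saddle point. The chlorine on C4 was expected to hold back the approach of N8, so that N8-C4 should remain clearly the longer of the two.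

For the barrier, the forecaster judged the three-atom unit to be reactive. It argued that the alkyne would lack a strong activating group, and that the aryl group on C6 should stabilise the starting material somewhat. Counting from the complex, it expected a barrier of middling height. As to the position of the saddle point, the forecaster reasoned that a reaction releasing much energy should not have a late transition state. It pictured one bond advanced and the other still open, and on balance it guessed a central position.

Now to the calculation, and to names: partner A is `C[N-:8][N+:2]#[C:6]c1ccc(F)cc1`, which bears N2, C6 and N8, and partner B is `[CH:9]#[C:4]Cl`, which bears C4 and C9. The geometry of the saddle point comes before any energy. Its reacting atoms form a ring of five atoms, and the optimised structure has C6-C9 measuring 2.42 Å at the transition state. The forecast of 2.20 Å for C6-C9 was 0.22 Å too short. The other new contact appears with N8-C4 measuring 2.42 Å. For this nitrogen-carbon distance, the forecast of 2.60 Å for N8-C4 was 0.18 Å too long. For scale, the finished ring has C6-C9 measuring 1.42 Å at the product end of the path and N8-C4 measuring 1.36 Å.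

How far have the bonds come at this geometry? A convention is needed to say so: bond orders are Wiberg bond orders in the IAO basis and charges are IAO charges, at B3LYP-D3(BJ)/def2-SVP. By that count, the bond order of C6-C9 at the transition state, 0.19, and that of N8-C4, 0.17, are about the same. The bonds already present in the partners are described by a C6-N2 bond order of 2.04 at the transition state, an N2-N8 bond order of 1.49 and a C9-C4 bond order of 2.62. In terms of progress, on average the two forming bonds stand at 14% of their change in bond order. Regarding the place of the saddle point on the path, the blind forecast that the transition state would be central does not hold: the saddle point is early.

The energies remain, and they too need a convention: what follows is enthalpy at ωB97M-V/def2-TZVP on geometries from B3LYP-D3(BJ)/def2-SVP in the gas phase wherever nothing else is named, with each barrier counted from the complex of the two partners. Across the minima on either side of the path, the calculation yields a reaction energy of -114.1 kcal/mol in enthalpy between the minima at the two ends of the path at ωB97M-V/def2-TZVP//B3LYP-D3(BJ)/def2-SVP in the gas phase. The height of the saddle point depends on the functional and basis set used for the single-point energies: with the saddle point and the minima on both sides kept as optimised at B3LYP-D3(BJ)/def2-SVP, the barrier in enthalpy above the complex of the two partners in the gas phase comes to 6.5 kcal/mol at B3LYP-D3(BJ)/def2-SVP, 5.4 kcal/mol at B3LYP-D3(BJ)/6-31G(d), 7.7 kcal/mol at B3LYP-D3(BJ)/def2-TZVP, 8.7 kcal/mol at ωB97X-D/def2-SVP and 8.8 kcal/mol at ωB97M-V/def2-TZVP. On that height, the blind forecast of 13.0 kcal/mol for the barrier in enthalpy above the complex of the two partners at ωB97M-V/def2-TZVP//B3LYP-D3(BJ)/def2-SVP in the gas phase was 4.2 kcal/mol too high.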